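One group separates the two structures. In `CC(C)(C)CC1(Cl)N=N1` a tert-butyl group stands on the methylene carbon attached to the ring, and in `COC(=O)OCC1(Cl)N=N1` a methoxycarbonyloxy group stands on that same methylene carbon. Each reactant holds a three-membered ring of one carbon and two nitrogen atoms. Both undergo the same step, drawn for the tert-butyl member as `CC(C)(C)C[C@@:1]1([Cl:9])[N:4]=[N:7]1>>CC(C)(C)C[C:1][Cl:9].[N:4]#[N:7]`. C1-N4 breaks, C1-N7 breaks, and the two nitrogen atoms leave as `N#N`, with the chlorine still on C1. The varied group sits on neither C1 nor a nitrogen: it stands one carbon away from C1, on an atom that keeps all its bonds.

What does the exchange of groups do to the height of the barrier? At each saddle point, how far has each of the two carbon-nitrogen bonds come, and how is charge spread over the ring atoms? Where does the step end for each member?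

For the energies, unless something else is named, an energy here is an electronic energy at ωB97M-V/def2-TZVP on geometries from B3LYP-D3(BJ)/def2-SVP in the gas phase, and a barrier is counted from the reactant at its lowest located minimum. In the calculation, from the methoxycarbonyloxy member to the tert-butyl member the barrier in electronic energy above the reactant at its lowest located minimum at ωB97M-V/def2-TZVP//B3LYP-D3(BJ)/def2-SVP in the gas phase goes up by 3.0 kcal/mol, from 32.0 kcal/mol to 35.0 kcal/mol.

Now the two saddle points. For the bonds and the ring atoms, charges are IAO charges and bond orders are Wiberg bond orders in the IAO basis, at B3LYP-D3(BJ)/def2-SVP. Along the path, the transition state is central in both members. How far has C1-N4 come in each member? The share of its change in bond order that C1-N4 has made at the transition state of the methoxycarbonyloxy member, 49%, is larger than that at the transition state of the tert-butyl member, 36%. And the other ring bond, C1-N7? The share of its change in bond order that C1-N7 has made at the transition state of the tert-butyl member, 48%, is larger than that at the transition state of the methoxycarbonyloxy member, 35%.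

The computed charges on the three ring atoms come next. On the carbon, the charge on C1 at the transition state of the methoxycarbonyloxy member, -0.07 e, and that at the transition state of the tert-butyl member, -0.06 e, are about the same. At the nitrogen atoms, the charge on N4 at the transition state of the tert-butyl member, 0.01 e, is more positive than that at the transition state of the methoxycarbonyloxy member, -0.04 e, and the charge on N7 at the transition state of the tert-butyl member, -0.07 e, is more negative than that at the transition state of the methoxycarbonyloxy member, 0.02 e.

The step ends, beside the dinitrogen, in the chlorine-bearing product `CC(C)(C)C[C]Cl` for the tert-butyl member and `COC(=O)OC[C]Cl` for the methoxycarbonyloxy member. The reaction energy in electronic energy between the separate, relaxed molecules of the two sides at ωB97M-V/def2-TZVP//B3LYP-D3(BJ)/def2-SVP in the gas phase for the tert-butyl member, 6.7 kcal/mol, is higher than that for the methoxycarbonyloxy member, 5.4 kcal/mol.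

Does the barrier go along with how far C1-N7 has come at the transition state?

In this pair the lower barrier in electronic energy above the reactant at its lowest located minimum at ωB97M-V/def2-TZVP//B3LYP-D3(BJ)/def2-SVP in the gas phase goes with the smaller share of its change in bond order that C1-N7 has made at the transition state.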